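A: Start with the drawn lactone `CC[C@@:2]1(c2cc(F)cc(F)c2)[CH2:3][C:1](=O)[O:7]1`. The ring runs through C2, C3, C1 and O7. C2 carries an ethyl group and a 3,5-difluorophenyl group, C3 is a plain methylene, and C1 is the carbonyl carbon.

B: And the other member?

A: It is `CC[C@@:2]1(C2CCCC2)[CH2:3][C:1](=O)[O:7]1`, with the same ring and the same ethyl group. A cyclopentyl group stands on C2 in place of the fluorinated ring.

B: What does the step do to these atoms?

A: The reaction as drawn is `CC[C@@:2]1(c2cc(F)cc(F)c2)[CH2:3][C:1](=O)[O:7]1>>CC[C:2](c1cc(F)cc(F)c1)=[CH2:3].O=[C:1]=[O:7]`. C3-C1 breaks and C2-O7 breaks. C3-C2 rises to a double bond, and O7-C1 rises to a double bond, which releases carbon dioxide and leaves an alkene. The varied group therefore sits on C2, an atom that loses its bond to O7.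

B: What would one expect from the structures alone?

A: The forecaster reasoned that C2-O7 would stretch first and leave positive charge on C2. It expected a group able to spread that charge to lower the barrier. The forecaster thought the pi system of a benzene ring would do this and would also conjugate with the forming double bond. It reasoned that the two meta fluorines would blunt this help without removing it. Cyclopentyl was thought to offer a tertiary cation and nothing more. The forecaster concluded that the 3,5-difluorophenyl member would have the lower barrier. It judged that a gap of definite size would separate the two members. Energies are given in electronic energy at ωB97M-V/def2-TZVP//B3LYP-D3(BJ)/def2-SVP in the gas phase, unless something else is named, and a barrier is counted from the reactant at its lowest located minimum. The blind forecast that the 3,5-difluorophenyl member would have the lower barrier does not hold: the barrier in electronic energy above the reactant at its lowest located minimum at ωB97M-V/def2-TZVP//B3LYP-D3(BJ)/def2-SVP in the gas phase for the cyclopentyl member, 36.6 kcal/mol, is lower than that for the 3,5-difluorophenyl member, 40.2 kcal/mol.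

B: And the size?

A: On that point, the blind forecast of 3.0 kcal/mol for the gap by which the 3,5-difluorophenyl member would lie below the other, both barriers taken in electronic energy above the reactant at its lowest located minimum at ωB97M-V/def2-TZVP//B3LYP-D3(BJ)/def2-SVP in the gas phase, came out 6.6 kcal/mol too large.

B: State the pair once, plainly.

A: Side by side, the barrier in electronic energy above the reactant at its lowest located minimum at ωB97M-V/def2-TZVP//B3LYP-D3(BJ)/def2-SVP in the gas phase of the cyclopentyl member lies 3.6 kcal/mol below that of the 3,5-difluorophenyl member.

B: Now the transition states. How do the two breaking bonds stand in each member?

A: The bond orders are of Wiberg's kind, in the IAO basis and the charges are IAO charges, at B3LYP-D3(BJ)/def2-SVP. C2-O7 is further along than C3-C1 at the transition state of the 3,5-difluorophenyl member, and C2-O7 is further along than C3-C1 at the transition state of the cyclopentyl member. As for the position along the path, the transition state is central in both members. The two members are about the same in the share of its change in bond order that C3-C1 has made, the share of its change in bond order that C2-O7 has made, the charge on C3, the charge on O7 and the charge on C1, all at the transition state.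

B: That leaves C2, the atom bearing the change. What charge does it carry?

A: The charge on C2 at the transition state of the 3,5-difluorophenyl member, 0.24 e, is more negative than that at the transition state of the cyclopentyl member, 0.27 e.

B: Where does the step end for each member?

A: The reaction energy in electronic energy between the separate, relaxed molecules of the two sides at ωB97M-V/def2-TZVP//B3LYP-D3(BJ)/def2-SVP in the gas phase for the 3,5-difluorophenyl member, -6.5 kcal/mol, is lower than that for the cyclopentyl member, -3.7 kcal/mol.

B: And the barriers at the level that supplied the geometries?

A: There, the barrier in electronic energy above the reactant at its lowest located minimum at B3LYP-D3(BJ)/def2-SVP in the gas phase for the cyclopentyl member, 31.9 kcal/mol, is lower than that for the 3,5-difluorophenyl member, 34.0 kcal/mol.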